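`CC(=O)/[CH:1]=[CH:7]/[CH:6]=[CH2:5].C=C[CH:3]=[O:9]`

Two bonds have to be made here: C5-C3 forms between a carbon of the diene and the aldehyde carbon, and C1-O9 forms between the other end of the diene and the aldehyde oxygen. None breaks. Three drawn double bonds, C5-C6, C7-C1 and C3-O9, each drop to a single bond, and C6-C7 rises to a double bond. On the page the whole change reads `CC(=O)/[CH:1]=[CH:7]/[CH:6]=[CH2:5].C=C[CH:3]=[O:9]>>C=C[C@@H:3]1[CH2:5][CH:6]=[CH:7][C@@H:1](C(C)=O)[O:9]1`.

The diene is `C=C/C=C/C(C)=O`, labelled `CC(=O)/[CH:1]=[CH:7]/[CH:6]=[CH2:5]`. Its four-carbon chain runs C1, C7, C6, C5. C1 carries one hydrogen and an acetyl group, and C5 is a plain methylene end with two hydrogens. The acetyl group and C6 stand trans across the double bond at C1.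

The partner is `C=CC=O`, labelled `C=C[CH:3]=[O:9]`, a small aldehyde. C3 is its aldehyde carbon, O9 its oxygen, and a vinyl group sits on C3. Neither the vinyl group nor the acetyl group has a bond among those that change, so both ride along as substituents on the reacting atoms.

The product is `C=C[C@@H]1CC=C[C@@H](C(C)=O)O1`, labelled `C=C[C@@H:3]1[CH2:5][CH:6]=[CH:7][C@@H:1](C(C)=O)[O:9]1`. Its ring has six members, one oxygen and five carbons, in the order O9, C1, C7, C6, C5, C3. O9 sits between C1 and C3, so the acetyl group on C1 and the vinyl group on C3 flank the ring oxygen. C5 is now the ring methylene, and the one double bond of the ring joins C6 and C7. C1 and C3 are both drawn as stereocentres.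

At the transition state the six reacting atoms form a ring, with the diene s-cis and the approach exo.

For this reaction's class there is a card, counted over 36 reactions that we computed ourselves; as drawn, each is a hetero-Diels-Alder reaction of a diene with a heterodienophile, and each has a path that joins its two ends; all of them are computed here along the path that takes the exo approach, and pair butadiene or a 1-substituted open-chain diene with an aliphatic aldehyde. At ωB97M-V/def2-TZVP//B3LYP-D3(BJ)/def2-SVP in the gas phase, all energies are electronic; a barrier counts from the separated molecules. The card's median barrier is 27.4 kcal/mol, and eight of ten of its barriers lie between 21.1 kcal/mol and 30.8 kcal/mol. How far such an estimate carries, the members show: left out in turn and given the median of the others, they are missed by 2.8 kcal/mol on the mean; for 50% of them the estimate lies within two kcal/mol. Left out in its turn, this reaction is given 27.4 kcal/mol. Computed for this reaction itself, the barrier is 28.4 kcal/mol. Among the card's barriers this one lies inside the span that holds eight of ten. At 1.0 kcal/mol too low, the estimate's miss is smaller than the card's mean error of 2.8 kcal/mol. At the saddle point, C5-C3 measures 2.00 Å to 2.19 Å in eight of ten of the card's reactions, 2.08 Å by the card's estimate and 2.01 Å in the calculation; C1-O9 measures 1.87 Å to 2.05 Å in eight of ten of the card's reactions, 1.97 Å by the card's estimate and 2.01 Å in the calculation. The saddle point is central, judged by how far the bond changes have come.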